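`[CH2:7]=[N+:9]=[N-:8].C[C:1]([N+](=O)[O-])=[CH2:4]>>C[C@@:1]1([N+](=O)[O-])[N:8]=[N:9][CH2:7][CH2:4]1`

`[CH2:7]=[N+:9]=[N-:8].CN(C)C(=O)[C:1](C)=[CH2:4]>>CN(C)C(=O)[C@:1]1(C)[N:8]=[N:9][CH2:7][CH2:4]1`

The pair shown is made of two reactions of a single class: from left to right as drawn, a 1,3-dipolar cycloaddition of a diazo compound to an alkene each time.

The single change between the two structures is the group on C1: the nitro member carries a nitro group there, the dimethylcarbamoyl member a dimethylcarbamoyl group. On the left-hand side of each reaction stand two separate molecules: the diazo compound, with the chain C7, N9, N8, and an alkene, with the double bond C4-C1. On the right-hand side stands one molecule, built on a five-membered ring of the atoms C1, N8, N9, C7 and C4. In both members the right-hand side has two bonds that the left-hand side has not: C7-C4 and N8-C1. C4-C1 drops to a single bond, and C7-N9 drops to a single bond; no pair of atoms bonded on the left-hand side is parted on the right-hand side. The formal charges on N9 and N8 are gone. The changed group is bonded to C1 on both sides, through its nitrogen in the nitro member and through its carbonyl carbon in the dimethylcarbamoyl member. C1 is itself an atom whose bonds change: on the left-hand side it is an alkene carbon, on the right-hand side a ring carbon bonded to N8 and C4.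

Lower means further towards the negative; at 1.0 kcal/mol or less apart, two reaction energies are too close to call; reactants and products keep the structures optimised at B3LYP-D3(BJ)/def2-SVP, at whichever level their energy is computed; what is compared throughout is the electronic reaction energy in the gas phase; both reaction energies are defined alike: the difference between the separate, relaxed molecules of the two sides, with the left-hand side subtracted.

For the reaction energy at B3LYP-D3(BJ)/def2-SVP the calculation returns -33.6 kcal/mol for the nitro member and -35.0 kcal/mol for the dimethylcarbamoyl member: the dimethylcarbamoyl member is lower in reaction energy by 1.4 kcal/mol.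

The reaction energies at ωB97M-V/def2-TZVP are -39.2 kcal/mol (the nitro member) and -39.2 kcal/mol (the dimethylcarbamoyl member): to the tenth the two values agree, too close to call.

The difference, the dimethylcarbamoyl member's reaction energy less the nitro member's, is what a formal exchange would cost or give: the dimethylcarbamoyl member's reaction forwards together with the nitro member's backwards.

The nitro member's reaction energy shifts by -5.6 kcal/mol between B3LYP-D3(BJ)/def2-SVP and ωB97M-V/def2-TZVP; the dimethylcarbamoyl member's shifts by -4.2 kcal/mol; that takes the difference from -1.4 kcal/mol to 0.0 kcal/mol: a change of 1.4 kcal/mol.

For 132 pairs from 150 reactions of the class, the median sizes are 5.8 kcal/mol for the shift of a reaction energy and 0.5 kcal/mol for the change of a difference; in eight pairs out of ten the change stays at 1.3 kcal/mol or less; ranking is possible at B3LYP-D3(BJ)/def2-SVP for 92 pairs: at ωB97M-V/def2-TZVP the ranking comes out the same in 77, opposite in none, too close to call in 15; this pair was itself counted.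

In the case of one more pair from this class, no correction is applied: the difference at B3LYP-D3(BJ)/def2-SVP is taken over at ωB97M-V/def2-TZVP, and eight times out of ten that misses by 1.3 kcal/mol or less; of the 92 ranked pairs the ranking survives in 77; the 0.5 kcal/mol of a difference compares with 5.8 kcal/mol for a reaction energy on its own: at least double; the counts compare one setting with the other and give no verdict on either level.

Held against that rule, this pair's difference changes by 1.4 kcal/mol, outside the rule's 1.3 kcal/mol; the ranking that can be given at B3LYP-D3(BJ)/def2-SVP, with the dimethylcarbamoyl member lower, is too close to call at ωB97M-V/def2-TZVP.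

How often such an estimate holds was counted on some computed cases of the class; for further cases it may hold less often.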